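Note to self: read the drawing before anything else. The step as drawn: `CC/[CH:7]=[N+:6](/C)[O-:9].O=C1OC[CH:3]=[CH:1]1>>CC[C@H:7]1[N:6](C)[O:9][C@@H:3]2COC(=O)[C@H:1]12`. On the left, C7 carries an ethyl group and one hydrogen and is double-bonded to N6. N6 carries a methyl group and O9, with a formal plus charge on N6 and a formal minus charge on O9. The other partner is a five-membered lactone: C1 sits next to the ester carbonyl carbon, C3 sits next to the ring methylene, and C1 and C3 share the double bond. On the right, C7-C1 and O9-C3 are new bonds, so a new five-membered ring closes through C7, N6, O9, C3 and C1, fused to the lactone at C1 and C3.

The step drawn here, read from left to right, is a 1,3-dipolar cycloaddition of a nitrone to an alkene. The saddle point on this path is endo: the rest of the ring that holds C1 and C3 points to the side of N6.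

How high should the climb be, and how much energy should come out? The forecaster reasoned that the ester group would lower the alkene's empty orbital and bring the barrier down relative to a plain alkene. The ethyl group on C7 and the ring at C1 and C3 should push the barrier back up. For the reaction energy, the forecaster reasoned that two new bonds at the expense of two pi bonds would make the step strongly exothermic, and that the conjugation lost from the lactone would temper this somewhat.

Convention for the numbers below: what follows is electronic energy at ωB97M-V/def2-TZVP on geometries from B3LYP-D3(BJ)/def2-SVP in the gas phase, with each barrier counted from the separated molecules, wherever nothing else is named. The climb to the saddle point is a barrier that comes to 9.9 kcal/mol in electronic energy above the separated molecules at ωB97M-V/def2-TZVP//B3LYP-D3(BJ)/def2-SVP in the gas phase. The blind forecast of 15.0 kcal/mol for the barrier in electronic energy above the separated molecules at ωB97M-V/def2-TZVP//B3LYP-D3(BJ)/def2-SVP in the gas phase was 5.1 kcal/mol too high.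

Now the same saddle point, one kind of energy at a time. Zero-point energy is the vibrational energy that a molecule keeps even at absolute zero. Adding that term, the calculation arrives at a barrier that comes to 11.5 kcal/mol in electronic energy with zero-point energy above the separated molecules at ωB97M-V/def2-TZVP//B3LYP-D3(BJ)/def2-SVP in the gas phase. Enthalpy comes next, with a barrier that comes to 10.9 kcal/mol in enthalpy above the separated molecules at ωB97M-V/def2-TZVP//B3LYP-D3(BJ)/def2-SVP in the gas phase. Free energy in its harmonic form brings a barrier that comes to 24.8 kcal/mol in free energy (harmonic, 1 atm) above the separated molecules at ωB97M-V/def2-TZVP//B3LYP-D3(BJ)/def2-SVP in the gas phase. For the shift itself, at B3LYP-D3(BJ)/def2-SVP in the gas phase, free energy (harmonic, 1 atm) in place of electronic energy raises the barrier, counted from the separated molecules, by 14.9 kcal/mol. Treating the low modes after Grimme gives a barrier that comes to 25.2 kcal/mol in free energy (low modes after Grimme, 1 atm) above the separated molecules at ωB97M-V/def2-TZVP//B3LYP-D3(BJ)/def2-SVP in the gas phase.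

The standard state is the last thing to change. The harmonic route then reaches a barrier that comes to 22.9 kcal/mol in free energy (harmonic, 1 M) above the separated molecules at ωB97M-V/def2-TZVP//B3LYP-D3(BJ)/def2-SVP in the gas phase. The low-mode route stands at a barrier that comes to 23.3 kcal/mol in free energy (low modes after Grimme, 1 M) above the separated molecules at ωB97M-V/def2-TZVP//B3LYP-D3(BJ)/def2-SVP in the gas phase.

Now where the step leads. The separate molecules show a -31.3 kcal/mol reaction energy in electronic energy between the separate, relaxed molecules of the two sides at ωB97M-V/def2-TZVP//B3LYP-D3(BJ)/def2-SVP in the gas phase. The blind forecast of -30.0 kcal/mol for the reaction energy in electronic energy between the separate, relaxed molecules of the two sides at ωB97M-V/def2-TZVP//B3LYP-D3(BJ)/def2-SVP in the gas phase was 1.3 kcal/mol too high, which counts as a hit. The path has a -21.8 kcal/mol reaction energy in electronic energy between the minima at the two ends of the path at ωB97M-V/def2-TZVP//B3LYP-D3(BJ)/def2-SVP in the gas phase. It also carries a -16.0 kcal/mol reaction energy in electronic energy between the minima at the two ends of the path at B3LYP-D3(BJ)/def2-SVP in the gas phase.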